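`CC(=O)[N-:3]/[N+:9](C)=[N:1]/C(F)(F)F.C[CH:4]=[CH2:6]`

Five atoms make up the ring in which the bonds change in this case: N3, N9 and N1 from one partner, C4 and C6 from the other. The reaction as drawn is `CC(=O)[N-:3]/[N+:9](C)=[N:1]/C(F)(F)F.C[CH:4]=[CH2:6]>>CC(=O)[N:3]1[N:9](C)[N:1](C(F)(F)F)[C@@H:4](C)[CH2:6]1`. As drawn, from left to right, this step is a 1,3-dipolar cycloaddition of an azimine to an alkene.

The three nitrogen atoms form a chain in `CC(=O)[N-:3]/[N+:9](C)=[N:1]/C(F)(F)F`. N9 stands in the middle of that chain and carries a methyl group and the formal positive charge. N3, at one end, carries an acetyl group and the formal negative charge, and is joined to N9 by a single bond as drawn. N1, at the other end, carries the trifluoromethyl group and is joined to N9 by a double bond. In `C[CH:4]=[CH2:6]`, C4 bears the methyl group, C6 is the methylene end, and C4-C6 is the double bond.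

Two new bonds close the ring, N1-C4 and N3-C6, and these join the two ends of the nitrogen chain to the two alkene carbons. In the drawn product, `CC(=O)[N:3]1[N:9](C)[N:1](C(F)(F)F)[C@@H:4](C)[CH2:6]1`, every bond of the ring is single: N1-N9 drops to a single bond, and C4-C6 drops to a single bond. The formal charges on N3 and N9 are gone, and each of the three nitrogen atoms keeps the group it carried in the reactant. C4 is a stereocentre as drawn. The transition state is endo, with the methyl group as the reference group.

What follows is electronic energy at B3LYP-D3(BJ)/def2-SVP in the gas phase wherever nothing else is named, with each barrier counted from the complex of the two partners. Throughout, bond orders are Wiberg bond orders in the IAO basis and charges are IAO charges.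

Along the path, the pairs to watch are N1 with C4 and N3 with C6: at 26% of the stretch of the path in which the bonds change the electronic energy at B3LYP-D3(BJ)/def2-SVP in the gas phase is 11.4 kcal/mol above the complex of the two partners, with N1-C4 at 2.49 Å (bond order 0.13), N3-C6 at 2.40 Å (0.15). Where does the transition state lie on this stretch? The transition state comes at 45% of the stretch of the path in which the bonds change. How far have the bond changes come at that point? Judged by how far the bond changes have come at the transition state, 33% on average (under 40% early, over 60% late), the transition state is early; the per cent of the stretch says where it lies on the way, which is another measure. How high does the saddle point stand? The step has a barrier of 14.1 kcal/mol in electronic energy above the complex of the two partners at B3LYP-D3(BJ)/def2-SVP in the gas phase, and beside it the calculation gives a barrier of 19.6 kcal/mol in electronic energy above the complex of the two partners at ωB97M-V/def2-TZVP//B3LYP-D3(BJ)/def2-SVP in the gas phase. Along the path the bonds change in one stage.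

Back to N1-C4 and N3-C6: at 98% of the stretch of the path in which the bonds change the electronic energy at B3LYP-D3(BJ)/def2-SVP in the gas phase is 24.7 kcal/mol below the complex of the two partners, with N1-C4 at 1.66 Å (bond order 0.86), N3-C6 at 1.50 Å (0.95). The point at 98% of that stretch is not the path's end: its energy stands 20.6 kcal/mol above the minimum at the product end of the path. The step has a -45.3 kcal/mol reaction energy in electronic energy between the minima at the two ends of the path at B3LYP-D3(BJ)/def2-SVP in the gas phase.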